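The six carbons that react in `C1COC([C:2]([CH2:9][CH2:5][CH:3]=[CH2:4])=[CH2:7])O1` carry a single substituent: a dioxolane ring, bonded to C2 through the carbon between its two oxygens. C2 bears no hydrogen. It is an alkene carbon whose methylene end is C7, and its remaining neighbour is the methylene carbon C9. C9 is bonded to a second methylene carbon, C5, and C5 is bonded to C3, the inner carbon of a vinyl group whose methylene end is C4. Read along the chain, C7, C2, C9, C5, C3 and C4 make up two alkenes separated by two methylene carbons, the frame of a Cope rearrangement. The step as drawn is `C1COC([C:2]([CH2:9][CH2:5][CH:3]=[CH2:4])=[CH2:7])O1>>C1COC([C:2](=[CH2:9])[CH2:7][CH2:4][CH:3]=[CH2:5])O1`. C4-C7 forms at the two ends of the chain, and in the same step C5-C9 breaks at its middle. Three curved arrows drawn around the chain give the product. C9-C2 rises to a double bond and C3-C5 rises to a double bond, while C2-C7 drops to a single bond and C4-C3 drops to a single bond. In the product, C2 still bears the dioxolane ring, but its methylene end is now C9. C7 has become a methylene carbon in the chain, bonded to C4, then C4 to C3, and C3 carries the new methylene end C5. Written without labels, the product is `C=CCCC(=C)C1OCCO1`, the very string of the reactant `C=CCCC(=C)C1OCCO1`: the step turns the compound into itself, and the labels alone tell the two apart. The dioxolane ring stays on C2, and none of its bonds is among those that form or break. At the saddle point the six reacting atoms form a ring with a boat shape. How high is the barrier to this exchange? No structure was relaxed in a solvent: each number there rests on single points at the gas-phase geometries and is set against the gas phase; energies are electronic, at B3LYP-D3(BJ)/def2-SVP, the barrier counted from the minimum at the reactant end of the path; 0.5 kcal/mol or less counts as about the same. The calculation gives a barrier of 38.0 kcal/mol in the gas phase. In acetonitrile the conductor-like model lowers the barrier by 0.3 kcal/mol and SMD lowers it by 0.4 kcal/mol: both count as about the same as in the gas phase. In toluene the conductor-like model lowers the barrier by 0.2 kcal/mol and SMD lowers it by 0.1 kcal/mol: both count as about the same as in the gas phase. Acetonitrile and toluene leave the barrier about where the other does, 0.1 kcal/mol apart, both in the conductor-like model. The charges are IAO charges. The labelled atoms are the chain carbons C2, C3, C4, C5, C7 and C9, and the bonds that change at them are C4-C7, C5-C9, C3-C5, C9-C2, C4-C3 and C2-C7. The labelled atoms bear about as much charge, whatever its sign, at the transition state as at the reactant end of the path. In every 100 steps computed alike whose labelled atoms bear about as much charge, signs aside, at the transition state, acetonitrile in the conductor-like model lowers the barrier in 51, raises it in 16 and leaves it about the same in 33: this step belongs to the 33 with about the same barrier; in SMD acetonitrile leaves this step's barrier about the same.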